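Both paths start from the same two molecules, `[CH:8]#[N+:3][CH2-:7]` and `[CH:4]#[C:2]C(F)F`, and both end in a five-membered ring that holds one nitrogen atom and carries a difluoromethyl group on a ring carbon. The three-atom chain has a terminal carbon, C8, with one hydrogen atom, triple-bonded to N3, and N3 is joined to the methylene carbon C7. The drawing places a formal positive charge on N3 and a formal negative charge on C7. The other molecule has its triple bond between C2, which bears the difluoromethyl group, and C4, which bears one hydrogen atom. The two ends of the chain, C8 and C7, each have to take up one new carbon neighbour, and C2 and C4 each have to take up one as well. No hydrogen or fluorine atom moves on either path. Four atoms can be paired in two ways, and that is the fork. On path 1, C8-C4 forms and C7-C2 forms, as drawn in `[CH:8]#[N+:3][CH2-:7].FC(F)[C:2]#[CH:4]>>FC(F)[C:2]1=[CH:4][CH:8]=[N:3][CH2:7]1`. On path 2 the pairing is crossed: C8-C2 forms and C7-C4 forms, as drawn in `[CH:8]#[N+:3][CH2-:7].FC(F)[C:2]#[CH:4]>>FC(F)[C:2]1=[CH:4][CH2:7][N:3]=[CH:8]1`. The ring of the first product runs through C2, C4, C8, N3 and C7; the ring of the second runs through C2, C4, C7, N3 and C8. Both drawings keep a double bond between C2 and C4, where the starting molecule has a triple bond, and both show N3 double-bonded to C8 and single-bonded to C7. The difference lies in the neighbour of C2: it is bonded to the methylene carbon C7 in the product of path 1, and to C8, the carbon of the ring's carbon-nitrogen double bond, in the product of path 2. Several things are open at this point. At each transition state, is one forming bond shorter than the other, and has it also come further? How high is each barrier? Does the choice of pairing leave a mark on the reaction energy?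

Start with path 1 and the two forming bonds at its saddle point. C7-C2 at the transition state of path 1, 2.53 Å, is longer than C8-C4, 2.44 Å. How far has each bond come? Here by bond order is meant the Wiberg bond order in the IAO basis, at B3LYP-D3(BJ)/def2-SVP. At the transition state of path 1, C8-C4 and C7-C2 are about equally far along. Path 2 meets the same two questions with its atoms paired the other way. C8-C2 at the transition state of path 2, 2.43 Å, is shorter than C7-C4, 2.52 Å. At the transition state of path 2, C7-C4 and C8-C2 are about equally far along. With both saddle points described, the energies come next. Barriers are counted from the separated molecules; unless something else is named they are given in electronic energy, in the gas phase, at ωB97M-V/def2-TZVP//B3LYP-D3(BJ)/def2-SVP. In the calculation, the barrier in electronic energy above the separated molecules at ωB97M-V/def2-TZVP//B3LYP-D3(BJ)/def2-SVP in the gas phase on path 1, 4.4 kcal/mol, and that on path 2, 4.2 kcal/mol, are about the same. Put as a single gap, the barrier in electronic energy above the separated molecules at ωB97M-V/def2-TZVP//B3LYP-D3(BJ)/def2-SVP in the gas phase of path 2 and that of path 1 lie 0.2 kcal/mol apart, which counts as about the same. For the fork itself, path 2 and path 1 lie too close to name a winner.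

Where do the two saddle points lie between the starting molecules and the products? The transition state is early in both paths. Set side by side, the two paths are about the same in the mean share of their change in bond order that the two forming bonds have made and the synchronicity, all at the transition state. At the far end of each path stands a ring in which a triple bond of the starting alkyne has become a double bond and two new carbon-carbon bonds have appeared. What does the pairing do to the energy of that change? The calculation finds that the reaction energy in electronic energy between the separate, relaxed molecules of the two sides at ωB97M-V/def2-TZVP//B3LYP-D3(BJ)/def2-SVP in the gas phase on path 1, -100.4 kcal/mol, and that on path 2, -99.9 kcal/mol, are about the same. A second pair of barriers stands beside the first in the calculation: the barrier in electronic energy above the separated molecules at B3LYP-D3(BJ)/def2-SVP in the gas phase on path 1, 1.7 kcal/mol, and that on path 2, 1.9 kcal/mol, are about the same.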